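`O=C[C:5]1(C=O)[O:2][CH2:4]1`

Two formyl groups sit on C5 of the epoxide at the left of `O=C[C:5]1(C=O)[O:2][CH2:4]1>>O=C[CH:5](C=O)[O+:2]=[CH-:4]`, and the other ring carbon, C4, is a methylene carbon that bears H4 and one further hydrogen. This step is classed by the bonds that change in it: a carbon-hydrogen bond forms, a carbon-carbon bond breaks, a carbon-hydrogen bond breaks and a carbon-oxygen single bond becomes a double bond; the other members are steps that start from one molecule, taken from two public data sets and computed anew, that share this pattern. For the class it counts which bonds change and which of them share an atom, nothing else in the molecule; no member has more than 10 non-hydrogen atoms. The epoxide ring counts three atoms, C5, O2 and C4, with O2 bonded to both carbons. C5 bears no hydrogen in the reactant: its four bonds go to the two formyl carbons, to O2 and to C4. In the step the ring opens at C5-C4, which breaks. C4-H4 breaks too, and the new bond C5-H4 forms. C4-O2 rises to a double bond. The two bonds that break both end at C4, and the bond that forms ends at C5, the ring neighbour of C4. The product `[CH-:4]=[O+:2][CH:5](C=O)C=O` is an open chain in which C5 now bears the former H4 along with its two formyl groups, O2 carries a formal positive charge, and C4 carries a formal negative charge and one hydrogen. Both sides have the same atoms, so one molecule isomerises. At the saddle point three of the four named atoms form a ring, and the other labelled atom lies outside it. The two barriers told here count from the minimum at the reactant end of the path; in this class one molecule passes through the saddle point; all at B3LYP-D3(BJ)/def2-SVP in the gas phase, the geometries and harmonic frequencies too. The zero-point energy is the vibrational energy left at absolute zero; the saddle point's share less the starting point's is added to the electronic barrier. This step has an electronic barrier of 84.5 kcal/mol; with zero-point energy it stands at 80.6 kcal/mol: a correction of -3.9 kcal/mol. In the 199 steps counted for this class the median correction is -4.3 kcal/mol, four in five from -5.3 kcal/mol to -3.2 kcal/mol; this step's correction lies inside that range. On a further step of the class take 4.3 kcal/mol off the electronic barrier and keep a margin of 1.1 kcal/mol: that held in at least four of five counted steps. What the median correction gives here, 80.2 kcal/mol, misses the computed 80.6 kcal/mol by 0.4 kcal/mol: inside the margin.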